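In the alkyne `[CH:5]#[C:7]C(=O)OCC`, C7 carries the ethyl ester group and C5 is the open end of the triple bond, with one hydrogen on it. In the sulfenic acid `C[S:6][OH:1]`, S6 carries a methyl group and O1, and H1 sits on O1. The product side is the single molecule `CCOC(=O)/C=C/[S@@](C)=O`. As drawn, from left to right, this step is a syn addition of a sulfenic acid to an alkyne over five centres, giving the vinyl sulfoxide.

Two bonds are new on the product side: C7-H1 and C5-S6. One is gone: O1-H1. H1 passes from O1 to C7, and S6 takes up C5 as its third group. C7-C5, drawn triple in the alkyne, is drawn double in the product, where C7 bears the ester group and the former H1, and C5 bears S6 and its own hydrogen. The sulfur-oxygen link, drawn single in the acid, is drawn double in the sulfoxide. The drawing places the ester group and S6 on opposite sides of the new double bond, with H1 on the same side as S6. It also gives S6 one fixed configuration, with C5, the methyl group and O1 around it.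

Reaction energies are differences between the separate, relaxed molecules of the two sides; the energies are electronic, in the gas phase; both levels are run on one set of geometries, from B3LYP-D3(BJ)/def2-SVP. At B3LYP-D3(BJ)/def2-SVP this step's reaction energy is -31.8 kcal/mol; at B3LYP-D3(BJ)/def2-TZVP it is -38.6 kcal/mol; the shift is -6.8 kcal/mol. In this class, with 339 steps counted, shifts run from -6.6 kcal/mol to -4.5 kcal/mol in eight cases of ten, with a median of -6.0 kcal/mol; this step, one of those counted, lies under that span. With a further step of this class in hand, take 6.0 kcal/mol off its reaction energy at B3LYP-D3(BJ)/def2-SVP to estimate the one at B3LYP-D3(BJ)/def2-TZVP, with a margin of 1.5 kcal/mol, as far as that span reaches from the median; the margin is on the shift between the two levels alone, not on how accurate either level is. Worked on this step, -31.8 kcal/mol less 6.0 kcal/mol makes -37.8 kcal/mol; the calculation at B3LYP-D3(BJ)/def2-TZVP has -38.6 kcal/mol; the difference, 0.8 kcal/mol, is inside the margin; if the 6.0 kcal/mol is left out, the gap comes to 6.8 kcal/mol; a step beyond the span's end nearer the median can still lie inside the margin, which is the span's longer side.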